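`FC(F)(F)[C:2]#[N+:6][O-:9].N#CC/[N:3]=[CH:1]/c1ccccc1>>N#CC[N:3]1[C:2](C(F)(F)F)=[N:6][O:9][C@@H:1]1c1ccccc1`

`Br[C:2]#[N+:6][O-:9].N#CC/[N:3]=[CH:1]/c1ccccc1>>N#CC[N:3]1[C:2](Br)=[N:6][O:9][C@H:1]1c1ccccc1`

As drawn, from left to right, either reaction is a 1,3-dipolar cycloaddition of a nitrile oxide to an imine.

The imine is common to the trifluoromethyl member and the bromo member: N3 is double-bonded to C1, C1 carries a phenyl ring and one hydrogen, and N3 carries a cyanomethyl group whose nitrile stays untouched from start to end. The nitrile oxide is built on the same chain of atoms in both members, C2, N6 and O9, with a triple bond between C2 and N6, a formal positive charge on N6 and a formal negative charge on O9. Two bonds form in each reaction: C2-N3 joins the carbon of the nitrile oxide to the imine nitrogen, and O9-C1 joins its oxygen to the imine carbon. As drawn, no bond breaks outright. N3-C1 drops to a single bond, and C2-N6, triple in the nitrile oxide, stands as a double bond in the product. The formal charges on N6 and O9 are absent from the drawn product. The one group that differs is the substituent on C2: a trifluoromethyl group in the trifluoromethyl member, a bromine atom in the bromo member. It sits directly on C2, an atom that gains a bond. Each product is a five-membered ring running through N3, C2, N6, O9 and C1, with the varied group on C2, the phenyl ring on C1 and the cyanomethyl group on N3.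

At 1.0 kcal/mol or less a gap counts as too close to call; no structure is optimised anew for either level: the geometries are those of B3LYP-D3(BJ)/def2-SVP; the zero of both barriers is the separated molecules; the numbers compared are electronic energies in the gas phase.

At B3LYP/def2-SVP the calculation gives 12.8 kcal/mol for the trifluoromethyl member and 14.5 kcal/mol for the bromo member: the trifluoromethyl member has the lower one, by 1.7 kcal/mol.

At B3LYP-D3(BJ)/def2-SVP, the trifluoromethyl member has a barrier of 4.3 kcal/mol and the bromo member one of 5.3 kcal/mol; at 1.0 kcal/mol apart the two are too close to call.

Set against B3LYP/def2-SVP, B3LYP-D3(BJ)/def2-SVP moves the trifluoromethyl member's barrier by -8.5 kcal/mol and the bromo member's by -9.2 kcal/mol; taken as the bromo member's barrier less the trifluoromethyl member's, the gap is +1.7 kcal/mol at B3LYP/def2-SVP and +1.0 kcal/mol at B3LYP-D3(BJ)/def2-SVP, a move of 0.7 kcal/mol.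

For the 70 pairs counted in this class, which 61 reactions make up, barriers move by 7.5 kcal/mol in the median, gaps by 1.1 kcal/mol, each taken without its sign; in eight of ten pairs the gap moves by 1.8 kcal/mol at most; of the 50 pairs whose gap is called at B3LYP/def2-SVP, the order is kept at B3LYP-D3(BJ)/def2-SVP by 47, turned round by none and too close to call for 3; this pair is among those counted.

If a further pair of this class is in question, the gap at B3LYP/def2-SVP carries over to B3LYP-D3(BJ)/def2-SVP as it is, within 1.8 kcal/mol in eight cases of ten; a single barrier is another matter: its median move, 7.5 kcal/mol, is at least twice the gap's, 1.1 kcal/mol; these numbers leave aside how near either level comes to the truth.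

With 0.7 kcal/mol, the move of this pair's gap lies within the 1.8 kcal/mol that eight of ten keep; the pair's order, called at B3LYP/def2-SVP, comes too close to call at B3LYP-D3(BJ)/def2-SVP.

How often such an estimate holds was counted on some computed cases of the class; for further cases it may hold less often.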